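The step as drawn is `C[N:4]([C:6](c1cccc([N+](=O)[O-])c1)=[O:5])[SiH:9](C)C>>C/[N:4]=[C:6](\c1cccc([N+](=O)[O-])c1)[O:5][SiH:9](C)C`. Si9-O5 forms. Si9-N4 breaks. The step drawn here, read from left to right, is a 1,3-shift of a silyl group from nitrogen to oxygen. The reactant, `C[N:4]([C:6](=[O:5])c1cccc([N+](=O)[O-])c1)[SiH:9](C)C`, is an amide whose nitrogen N4 carries no hydrogen: its three neighbours are a methyl group, the carbonyl carbon C6 and the silicon Si9. C6 bears the double-bonded oxygen O5, N4 and a benzene ring. That ring has a single substituent besides C6, a nitro group in the meta position. The nitrogen of the nitro group carries a formal plus charge and one of its oxygens a formal minus charge, on both sides of the arrow, and the molecule as a whole is neutral. Si9 has four neighbours: N4, two methyl groups and one hydrogen. O5 has C6 as its sole neighbour in the reactant, so it is the free end of the three-atom chain N4-C6-O5, with Si9 attached at the opposite end. No atom enters or leaves: reactant and product are isomers. Two bonds of that chain change their order as well. N4-C6 rises to a double bond, and C6-O5 drops to a single bond. The reacting atoms are four: N4, C6, O5 and Si9. New in the product, `C/[N:4]=[C:6](/[O:5][SiH:9](C)C)c1cccc([N+](=O)[O-])c1`, is the link between oxygen and silicon: O5 now bears C6 and Si9, while N4 now bears its methyl group and the double bond to C6. Barriers from the reactant at its lowest located minimum, in electronic energy, in the gas phase, on geometries optimised at B3LYP-D3(BJ)/def2-SVP. 14.8 kcal/mol at M06-2X/def2-TZVP, 13.4 kcal/mol at ωB97M-V/def2-TZVP: this step's barrier moves by -1.4 kcal/mol between the two. The 92 steps of its class computed alike show -1.3 kcal/mol in the median for that change, eight of ten between -1.7 kcal/mol and -0.8 kcal/mol: this step lies inside that span. A next step of this class computed alike: its barrier at M06-2X/def2-TZVP plus the class's median, give or take 0.5 kcal/mol, is what to expect at ωB97M-V/def2-TZVP: it held in eight of ten or more of these steps. On this step itself 14.8 kcal/mol with the median added gives 13.5 kcal/mol, 0.1 kcal/mol from the 13.4 kcal/mol at ωB97M-V/def2-TZVP: within that allowance; taken as it is, the barrier at M06-2X/def2-TZVP misses that at ωB97M-V/def2-TZVP by 1.4 kcal/mol; this step is one of the 92 steps counted.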